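Two bonds have to break in `COc1ccc([C:4]2=[CH:10][C:8](=[O:3])[C:5](=[O:7])[O:6]2)cc1>>COc1ccc([C:4]([CH:10]=[C:8]=[O:3])=[O:6])cc1.[C-:5]#[O+:7]`: O6-C5 and C5-C8. No new bond forms between atoms that were apart; the other changes happen along bonds already drawn. The ring of the starting material has five atoms, C4, C10, C8, C5 and O6, and the methoxyphenyl group stands on C4. Cut O6-C5 and C5-C8, and C5 leaves the ring with O7 attached, as carbon monoxide, while C5-O7 rises to a triple bond. O6 stays on C4, and O6-C4 rises to a double bond. C10-C4 drops to a single bond. C8-C10 rises to a double bond. What remains is the open chain of `COc1ccc([C:4](=[O:6])[CH:10]=[C:8]=[O:3])cc1`, with a ketone at C4 and a ketene at C8.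

As drawn, from left to right, this step is a loss of carbon monoxide from a furan-2,3-dione to an alpha-oxoketene.

How high is the pass between these two ends? And when a chemist quotes "the barrier" of this step, which number is meant, given that one saddle point can be quoted in several ways? Which way does the figure move with each new term, and by how much?

Unless something else is named, an energy here is an electronic energy at ωB97M-V/def2-TZVP on geometries from B3LYP-D3(BJ)/def2-SVP in the gas phase, and a barrier is counted from the reactant at its lowest located minimum. On that footing the step has a barrier of 28.7 kcal/mol in electronic energy above the reactant at its lowest located minimum at ωB97M-V/def2-TZVP//B3LYP-D3(BJ)/def2-SVP in the gas phase.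

What happens once the vibrations are counted? Zero-point energy is the vibrational energy that a molecule keeps even in its lowest state. Counting it, the step has a barrier of 25.9 kcal/mol in electronic energy with zero-point energy above the reactant at its lowest located minimum at ωB97M-V/def2-TZVP//B3LYP-D3(BJ)/def2-SVP in the gas phase.

Enthalpy comes next, with a barrier of 26.6 kcal/mol in enthalpy above the reactant at its lowest located minimum at ωB97M-V/def2-TZVP//B3LYP-D3(BJ)/def2-SVP in the gas phase.

Free energy is the number I plan around, and its plain version comes out as a barrier of 24.4 kcal/mol in free energy (harmonic, 1 atm) above the reactant at its lowest located minimum at ωB97M-V/def2-TZVP//B3LYP-D3(BJ)/def2-SVP in the gas phase.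

What changes when the softest vibrations get their own treatment? That treatment brings a barrier of 24.9 kcal/mol in free energy (low modes after Grimme, 1 atm) above the reactant at its lowest located minimum at ωB97M-V/def2-TZVP//B3LYP-D3(BJ)/def2-SVP in the gas phase.

And what of the standard state? Under the other standard state the step has a barrier of 24.4 kcal/mol in free energy (harmonic, 1 M) above the reactant at its lowest located minimum at ωB97M-V/def2-TZVP//B3LYP-D3(BJ)/def2-SVP in the gas phase. The low-mode treatment there brings a barrier of 24.9 kcal/mol in free energy (low modes after Grimme, 1 M) above the reactant at its lowest located minimum at ωB97M-V/def2-TZVP//B3LYP-D3(BJ)/def2-SVP in the gas phase.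

That is the climb. Where does the step lead?

The step has a reaction energy in electronic energy between the minima at the two ends of the path at ωB97M-V/def2-TZVP//B3LYP-D3(BJ)/def2-SVP in the gas phase that comes to 12.9 kcal/mol.

The path has a reaction energy in electronic energy between the minima at the two ends of the path at B3LYP-D3(BJ)/def2-SVP in the gas phase that comes to 20.0 kcal/mol.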